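`[Pd+:4]([c:1]1c(c(NC(N2[C@@H](C)Cc3[nH]nc(c3C2)-c2ncsc2)=O)ccn1)F)(<-[OH:3][B-:5](O)(O)[c:2]1ccc(cc1)F)<-[P:6](C)(C)C`

Next to the metal Pd4 sit the pyridine carbon C1, the donor atom P6 and the hydroxyl oxygen O3 of a boronate. Here is the step: `[Pd+:4]([c:1]1c(c(NC(N2[C@@H](C)Cc3[nH]nc(c3C2)-c2ncsc2)=O)ccn1)F)(<-[OH:3][B-:5](O)(O)[c:2]1ccc(cc1)F)<-[P:6](C)(C)C>>[Pd:4]([c:2]1ccc(F)cc1)([c:1]1c(F)c(ccn1)NC(N1[C@@H](C)Cc2[nH]nc(c2C1)-c1ncsc1)=O)(<-[P:6](C)(C)C)<-[OH:3][B:5](O)O` The pyridine ring holds a fluorine beside C1 and a urea arm that leads to a fused ring system with a thiazole on it. B5 carries a negative charge, hydroxyl groups and a para-fluorophenyl ring, and Pd4 carries a positive charge. P6 belongs to trimethylphosphine. At the start C2 is bound to B5 and already reaches the fourth site on Pd4. What happens here is the transmetalation of an aryl boronate to palladium. Pd4-C2 forms and C2-B5 breaks. A neural network potential named OrbMol v2 produced both energies and geometries.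

The forecaster saw the ring of palladium, oxygen, boron and carbon as already preorganised, with no ligand needing to leave and no site needing to open, so the aryl only had to slide from boron to the metal. The electrophilic cationic metal and the electron-rich boron made the carbon-boron bond a good donor, and the fluoropyridyl group helped a little, while the para fluorine and the strong phosphine opposite C2 held things back only somewhat, which pointed to a modest barrier. The forecaster also judged the step clearly downhill, as a charge-separated pair collapsed to neutral centres in the gas phase and a strong metal-aryl bond replaced a carbon-boron bond. The weakly held boric acid and the cis aryls counted against that release. At the transition state the forecaster pictured C2 bridging both centres, with the new bond slightly stretched from its final value and the old one clearly stretched.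

Geometry comes first. At the top of the barrier the four atoms on Pd4 pair off, C2 across from P6 and O3 across from C1. Pd4-C2 is 2.32 Å in the starting form, 2.13 Å at the top of the barrier and 2.05 Å in the final form. The guess for the forming bond at the saddle point, 2.20 Å, proved 0.07 Å too long. C2-B5 is 1.65 Å in the starting form and 2.03 Å at the top of the barrier. The guess for the breaking bond at the transition state, 1.90 Å, proved 0.13 Å too short. The angle Pd4-C2-B5 runs from 85° in the starting form to 78° at the top of the barrier. B5-O3 passes from 1.57 Å in the starting form to 1.48 Å at the top of the barrier and to 1.40 Å in the final form. The total of the angles between the oxygens at B5 is 328° in the starting form, 343° at the top of the barrier and 360° in the final form. Pd4-C1 passes from 1.97 Å through 1.97 Å at the top of the barrier to 1.96 Å. In the starting form the angle C1-Pd4-O3 is 172°, at the top of the barrier 169°, in the final form 175°. The potential aims to copy ωB97M-V with def2-TZVPD.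

Now the energies. Barriers count from the starting form, in gas-phase electronic energy. The path takes a climb of 11.4 kcal/mol to the saddle point. The path started from a single starting conformer. The forecast of 10.0 kcal/mol for the barrier proved 1.4 kcal/mol too low. The second minimum sits 10.3 kcal/mol below the first. From there the path faces a barrier of 21.7 kcal/mol for the way back. The guess for the end minus the start, -18.0 kcal/mol, came out 7.7 kcal/mol too low. No further arrangement of the groups round palladium was computed.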